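Which bonds have to be made and which broken on the way across `C[B:2](C)[CH2:3]/[CH:6]=[CH:7]\c1ccccc1F>>C[B:2](C)[C@@H:7](c1ccccc1F)[CH:6]=[CH2:3]`? B2-C7 forms and B2-C3 breaks. Boron leaves one end of a three-carbon chain and ends up bonded to the other end.

As drawn, from left to right, this step is a 1,3-borotropic shift of an allylboron compound.

What is the reactant? The boron atom B2 carries two methyl groups and the carbon C3, so it has three carbon neighbours and no formal charge. C3 is a methylene carbon joined to C6. C6 bears one hydrogen and is double-bonded to C7. C7 bears one hydrogen and an aryl ring: a benzene ring with a fluorine atom on the ring carbon next to the one bonded to C7. As drawn, the double bond is cis, with C3 and the aryl ring on the same side of it.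

What is the product? B2 still carries both methyl groups, and its third carbon neighbour is now C7. C7 holds B2, the aryl ring, C6 and one hydrogen, four different groups, and the product is drawn with one configuration at that centre. C6 bears one hydrogen and is double-bonded to C3, and C3 is now a terminal methylene carbon at the end of a vinyl group.

What happens inside the chain? C3-C6 rises to a double bond. C6-C7 drops to a single bond. The three carbons stay linked in the same sequence on both sides of the reaction, so the double bond has moved along the chain as boron has moved to its far end. Four bonds change in all: one forms, one breaks and two change their order.

What sits at the reacting atoms? The carbon that boron leaves, C3, bears two hydrogens besides C6. The carbon that boron reaches, C7, bears one hydrogen and the aryl ring with its neighbouring fluorine atom. The middle carbon, C6, bears one hydrogen on both sides. No bond of the ring, none to its fluorine atom and none to the methyl groups on boron changes in the step.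

How far have the two bonds at boron come when the path crosses its saddle point, and where does that place this step among others of its class?

Counted from the minimum at the reactant end of the path, the energies are electronic, at B3LYP-D3(BJ)/def2-SVP in the gas phase; how far a bond has come is measured by the share made of its change in Wiberg bond order from end to end of the path. 15.6 kcal/mol up to the saddle point, +2.5 kcal/mol from end to end of the path. The saddle point has B2-C7 at 1.85 Å (bond order 0.56) and B2-C3 at 1.86 Å (bond order 0.55). At the saddle point the two forming and breaking bonds have come 52% of their way on the mean; its class, 135 steps computed alike, has a median of 54%, with eight of ten from 49% to 59%: this step lies inside that span. Up to a reaction energy of +4.5 kcal/mol, their median, these steps make up the less uphill half, with saddle points at a median of 52%; the other half at 54%: 2 points apart, the less uphill half the less far along, but step by step the tie is weak (a correlation of +0.49 between reaction energy and progress; under +0.50): in this class the two halves do not part clearly; this step is of the less uphill half. Three classes, computed alike and ordered by their median reaction energies, each with that median and, behind it, the median of how far the bonds have come at its saddle points: a 1,3-dipolar cycloaddition of a nitrile imine to an alkene, 281 steps: -56.1 kcal/mol, 23%; a 1,3-dipolar cycloaddition of a nitrile sulfide to an alkene, 701 steps: -34.9 kcal/mol, 27%; this step's class, 135 steps: +4.5 kcal/mol, 54%. A next step of this step's class has 5 points to allow for around the class's median: eight of ten or more of its steps keep within that. At the more reliable ωB97M-V/def2-TZVP the median reaction energy for the 1,3-dipolar cycloaddition of a nitrile sulfide to an alkene would be about -45 kcal/mol in place of -34.9 kcal/mol.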